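Note to self, for later use. Start at the reactant end of the path, with the open chain. The step as drawn, labels on the reacting atoms: `c1ccc([C:5]#[N+:3][N-:6][C:4](c2cccnc2)=[O:2])cc1>>c1ccc(-[c:5]2[o:2][c:4](-c3cccnc3)[n:6][n:3]2)cc1`. As drawn, from left to right, this step is a ring closure of an N-acyl nitrile imine to a 1,3,4-oxadiazole.

Read the left side along the chain. A phenyl ring sits on C5, and C5 is triple-bonded to N3. N3 carries the positive formal charge and is joined to N6, which carries the negative one. N6 is joined to C4. C4 holds the pyridine ring, attached through a carbon two atoms away from the ring nitrogen, and has a double bond to O2. So C5 has two neighbours on the left, the phenyl carbon and N3, and O2 has one, C4.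

Now the right side. There is a new ring with five atoms: C5, O2, C4, N6 and N3. These are the same five atoms that make up the open chain, which runs O2, C4, N6, N3, C5. The new bond is C5-O2, and it closes the ring. C5 now has three neighbours and O2 has two. The formal charges on N3 and N6 are gone. The phenyl ring is still on C5 and the pyridine ring is still on C4. C5-N3, N6-C4 and C4-O2 are ring bonds on this side.

Two conventions for the numbers from here on. Unless something else is named, an energy here is an electronic energy at B3LYP-D3(BJ)/def2-SVP in the gas phase, and a barrier is counted from the minimum at the reactant end of the path. The bond orders are of Wiberg's kind, in the IAO basis and the charges are IAO charges.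

Where does the transition state lie? The transition state comes at 29% of the stretch of the path in which the bonds change. Judged by how far the bond changes have come, the transition state is early. Along the path the bonds change in one stage.

How high is the climb? The calculation gives a barrier in electronic energy above the minimum at the reactant end of the path at B3LYP-D3(BJ)/def2-SVP in the gas phase that comes to 6.4 kcal/mol. Right beside it stands a barrier in electronic energy above the minimum at the reactant end of the path at ωB97M-V/def2-TZVP//B3LYP-D3(BJ)/def2-SVP in the gas phase that comes to 5.0 kcal/mol.

Now follow the path itself, and the atoms to watch are C5 and O2: 29% into the stretch of the path in which the bonds change, the electronic energy at B3LYP-D3(BJ)/def2-SVP in the gas phase stands at 6.4 kcal/mol above the minimum at the reactant end of the path; C5-O2 is 2.31 Å long (bond order 0.21).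

At what point of the stretch does the new bond reach the midpoint of its change? C5-O2 reaches half of its change at 63% of the stretch of the path in which the bonds change.

Back to C5 and O2 once more: 96% into the stretch of the path in which the bonds change, the electronic energy at B3LYP-D3(BJ)/def2-SVP in the gas phase stands at 19.6 kcal/mol below the minimum at the reactant end of the path; C5-O2 is 1.48 Å long (bond order 0.98).

At 96% of that stretch the path is not yet at its end: the energy there lies 12.1 kcal/mol above the minimum at the product end of the path. The step as a whole has a -31.7 kcal/mol reaction energy in electronic energy between the minima at the two ends of the path at B3LYP-D3(BJ)/def2-SVP in the gas phase. B3LYP-D3(BJ)/def2-SVP puts this step's reaction energy too high: on the same geometries ωB97M-V/def2-TZVP gives -40.1 kcal/mol.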